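Let's start with what you can read straight off the drawing. `COC(=O)C[N+:5](=[CH2:4])[O-:8].C[C:7]#[C:2]C=O>>COC(=O)C[N:5]1[CH2:4][C:7](C)=[C:2](C=O)[O:8]1` Take the left-hand partner, `[CH2:4]=[N+:5]([O-:8])CC(=O)OC`. Its nitrogen N5 carries a positive formal charge and has three neighbours: the methylene carbon C4, held by a double bond; the oxygen O8, which carries a negative formal charge; and a second methylene carbon that leads on to the methyl ester group. Now the other partner, `C[C:7]#[C:2]C=O`. Its two alkyne carbons carry different groups: C7 bears a methyl group and C2 bears the aldehyde group.

The step drawn here, read from left to right, is a 1,3-dipolar cycloaddition of a nitrone to an alkyne.

Compare the two sides of the arrow and you can list the changes for yourself. Two bonds form, C4-C7 and O8-C2. C4-N5 drops to a single bond, and C7-C2 drops to a double bond. The ring in the product has five atoms: N5, C4, C7, C2 and O8. C7 keeps its methyl group and C2 keeps its aldehyde group, so these two groups end up on neighbouring ring carbons, joined by the remaining double bond.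

What the drawing leaves open is how the path runs. Two conventions go with everything that comes now: unless the sentence names something else, read every energy as electronic energy at B3LYP-D3(BJ)/def2-SVP in the gas phase and every barrier as measured from the complex of the two partners. In the same way, the bond orders are of Wiberg's kind, in the IAO basis.

Take the two pairs of atoms that must join, C4 with C7 and O8 with C2, and keep your eye on them. Once 1% of the stretch of the path in which the bonds change lies behind, the electronic energy at B3LYP-D3(BJ)/def2-SVP in the gas phase has come to 4.7 kcal/mol above the complex of the two partners; C4-C7 measures 2.60 Å (bond order 0.07), O8-C2 measures 2.55 Å (0.05).

Where does the transition state lie? The transition state is reached at 35% of the stretch of the path in which the bonds change. How far have the forming bonds come there? The two forming bonds have made 31% of their change in bond order at the transition state, on average: by that measure (under 40% early, over 60% late) it is early; where it lies on the way, in per cent of the stretch, is another measure.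

How high is that saddle point? In the calculation the climb comes out as a barrier of 12.1 kcal/mol above the complex of the two partners, in electronic energy at B3LYP-D3(BJ)/def2-SVP in the gas phase. Right beside it stands a barrier of 16.2 kcal/mol above the complex of the two partners, in electronic energy at ωB97M-V/def2-TZVP//B3LYP-D3(BJ)/def2-SVP in the gas phase.

Now, do C4-C7 and O8-C2 change together, or one after the other? Along the path C4-C7 changes before O8-C2. And at the transition state, which of the two has come further? At the transition state, C4-C7 is further along than O8-C2. By what point has each made half of its change? C4-C7 has made half of its change by 40% of the stretch of the path in which the bonds change, and O8-C2 has made half of its change by 65% of that stretch. Along the path the bonds change in one stage.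

Keep watching C4 with C7 and O8 with C2. Once 97% of the stretch of the path in which the bonds change lies behind, the electronic energy at B3LYP-D3(BJ)/def2-SVP in the gas phase has come to 24.6 kcal/mol below the complex of the two partners; C4-C7 measures 1.54 Å (bond order 0.96), O8-C2 measures 1.49 Å (0.92). The path goes on beyond the point at 97% of that stretch: the energy there is still 19.3 kcal/mol above the minimum at the product end of the path. For the step as drawn, the calculation gives a -43.9 kcal/mol reaction energy between the minima at the two ends of the path, in electronic energy at B3LYP-D3(BJ)/def2-SVP in the gas phase.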